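A: Start from the drawing: `COC(=O)O[C:8]1=[CH:6][CH2:9][CH:2]=[C:7](C)[CH2:3]1>>COC(=O)O[c:8]1[cH:6][cH:9][cH:2][c:7](C)[cH:3]1.[H][H]`. C3 and C9 each give up a hydrogen: C3-H3 and H9-C9 break while H9-H3 forms, and the six-membered ring ends aromatic. C7 carries a methyl group and is bonded to C3. The group that varies sits on C8, and C8 is bonded to C3, with C9 across the ring. That places the group next to a reacting atom, on no reacting atom itself.

B: And the other member?

A: It has the same ring with an ethyl group on C8: `CCC1=CCC=C(C)C1`.

B: What would one expect from those two structures alone?

A: The forecaster reasoned that the oxygen lone pairs of the methoxycarbonyloxy group would conjugate with the C8-C6 double bond and with the ring taking shape. It reasoned that the ethyl group would offer no such conjugation. The forecaster thought that donation from the oxygen-bearing carbon would ease the loosening of C3-H3. The forecaster expected the methoxycarbonyloxy member to have the lower barrier and guessed a figure for the gap between the two. Unless something else is named, an energy here is an electronic energy at ωB97M-V/def2-TZVP on geometries from B3LYP-D3(BJ)/def2-SVP in the gas phase and a barrier is counted from the reactant at its lowest located minimum. The blind forecast that the methoxycarbonyloxy member would have the lower barrier does not hold: the barrier in electronic energy above the reactant at its lowest located minimum at ωB97M-V/def2-TZVP//B3LYP-D3(BJ)/def2-SVP in the gas phase for the ethyl member, 50.6 kcal/mol, is lower than that for the methoxycarbonyloxy member, 53.8 kcal/mol.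

B: And from one member to the other?

A: The barrier in electronic energy above the reactant at its lowest located minimum at ωB97M-V/def2-TZVP//B3LYP-D3(BJ)/def2-SVP in the gas phase of the methoxycarbonyloxy member lies 3.2 kcal/mol above that of the ethyl member. As to the size of that gap, the blind forecast of 1.5 kcal/mol for the gap by which the methoxycarbonyloxy member would lie below the other, both barriers taken in electronic energy above the reactant at its lowest located minimum at ωB97M-V/def2-TZVP//B3LYP-D3(BJ)/def2-SVP in the gas phase, came out 4.7 kcal/mol too large.

B: Take the transition states now; the bond orders are of Wiberg's kind, in the IAO basis, at B3LYP-D3(BJ)/def2-SVP. C8 is bonded to C3. How far has C3-H3 come, set against H9-C9?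

A: With the oxygen group on C8, H9-C9 and C3-H3 are about equally far along at the transition state of the methoxycarbonyloxy member. With the ethyl group there, H9-C9 and C3-H3 are about equally far along at the transition state of the ethyl member.

B: And H9-H3, the bond that forms, beside those two?

A: The two members are about the same in the mean share of their change in bond order that the three forming and breaking bonds have made, the share of its change in bond order that H9-H3 has made, the share of its change in bond order that H9-C9 has made, the share of its change in bond order that C3-H3 has made and the synchronicity, all at the transition state.

B: Where on the path does the saddle point sit?

A: The transition state is central in both members.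

B: Where does the step end, with the aromatic ring made and H9-H3 gone off as a separate molecule?

A: The reaction energy in electronic energy between the separate, relaxed molecules of the two sides at ωB97M-V/def2-TZVP//B3LYP-D3(BJ)/def2-SVP in the gas phase for the ethyl member, 2.8 kcal/mol, is lower than that for the methoxycarbonyloxy member, 4.6 kcal/mol.

B: What do the two barriers look like at the level of the geometries?

A: The barrier in electronic energy above the reactant at its lowest located minimum at B3LYP-D3(BJ)/def2-SVP in the gas phase for the methoxycarbonyloxy member, 49.2 kcal/mol, is higher than that for the ethyl member, 46.8 kcal/mol.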